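`C=C[N:6]=[N+:2]=[N-:4].CC(=O)OCC[C:8]#[CH:9]>>C=C[n:6]1[n:2][n:4][c:8](CCOC(C)=O)[cH:9]1`

`C=C[N:6]=[N+:2]=[N-:4].COC(=O)OC[C:8]#[CH:9]>>C=C[n:6]1[n:2][n:4][c:8](COC(=O)OC)[cH:9]1`

Read from left to right, both reactions drawn here are of one class: each is a 1,3-dipolar cycloaddition of an azide to an alkyne.

Both reactions start from the same azide, in which a vinyl group stands on N6 and the nitrogen chain runs from N6 through N2 to the terminal N4. Both alkynes are terminal: C9 carries a hydrogen, and C8 carries a methylene carbon. Two bonds form in each reaction, N6-C9 and N4-C8, and no bond is drawn as breaking. The one group that is changed is attached to that methylene carbon. It therefore stands beyond the atom next to C8, and C8 is an atom that gains a bond. In the acetoxymethyl member this group is a methylene carbon bearing the oxygen of an acetate ester. In the methoxycarbonyloxy member it is an oxygen bonded to a carbonyl carbon, which carries a methoxy group. Each product is a triazole, a five-membered ring of three nitrogens and two carbons. In that ring, the vinyl group stands on N6, C9 carries its hydrogen, and C8 carries the methylene carbon with the changed group.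

The zero of both barriers is the separated molecules; which barrier is the lower is said only for gaps over 1.0 kcal/mol; the energies at both levels rest on the geometries optimised at B3LYP-D3(BJ)/def2-SVP; all barriers here are electronic energies in the gas phase.

For the acetoxymethyl member the barrier at B3LYP-D3(BJ)/def2-SVP is 14.2 kcal/mol, for the methoxycarbonyloxy member it is 12.5 kcal/mol; the methoxycarbonyloxy member's is the lower by 1.7 kcal/mol.

At ωB97M-V/def2-TZVP, the acetoxymethyl member has a barrier of 20.6 kcal/mol and the methoxycarbonyloxy member one of 18.7 kcal/mol; the methoxycarbonyloxy member's is the lower by 1.9 kcal/mol.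

The change from B3LYP-D3(BJ)/def2-SVP to ωB97M-V/def2-TZVP moves the acetoxymethyl member's barrier by +6.4 kcal/mol and the methoxycarbonyloxy member's by +6.2 kcal/mol; the gap between the two, counted as the methoxycarbonyloxy member's barrier less the acetoxymethyl member's, changes from -1.7 kcal/mol to -1.9 kcal/mol, by 0.2 kcal/mol.

For the 420 pairs counted in this class, which 327 reactions make up, 6.0 kcal/mol is the median size of a barrier's move and 0.4 kcal/mol that of a gap's; eight of ten gaps move by 0.7 kcal/mol or less; where the gap is called at B3LYP-D3(BJ)/def2-SVP, in 226 pairs, the order holds at ωB97M-V/def2-TZVP in 192, turns in 1 and is too close to call in 33; this pair is one of those counted.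

For a further pair of this class, take the gap at B3LYP-D3(BJ)/def2-SVP as the estimate of the gap at ωB97M-V/def2-TZVP, usually to within 0.7 kcal/mol; a barrier by itself moves by 6.0 kcal/mol in the median, at least twice as far as a gap (0.4 kcal/mol); none of these numbers says how accurate either level is.

This pair's own move of the gap, 0.2 kcal/mol, lies within the 0.7 kcal/mol that covers eight cases of ten; the order of the two holds, with the methoxycarbonyloxy member the lower at B3LYP-D3(BJ)/def2-SVP as at ωB97M-V/def2-TZVP.

How often such an estimate holds was counted on some computed cases of the class; for further cases it may hold less often.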